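The bonds to be made and broken carry their atom labels in the reaction as drawn: `C/[N+:2]([CH2-:8])=[CH:5]\C#N.CO[C:7](C)=[CH2:3]>>CO[C@@:7]1(C)[CH2:8][N:2](C)[C@@H:5](C#N)[CH2:3]1`. As drawn, from left to right, this step is a 1,3-dipolar cycloaddition of an azomethine ylide to an alkene. C5-C3 and C8-C7 are the two new bonds, and each joins a carbon end of the ylide to a carbon end of the alkene. The ylide is a chain of three atoms, C8, N2 and C5, with N2 in the middle. N2 bears a methyl group and the formal positive charge, and it is drawn double-bonded to C5, which carries one hydrogen and the cyano group. C8 is a methylene end with the formal negative charge. In the alkene, a neutral molecule, C3 is a methylene end drawn double-bonded to C7, and C7 carries a methoxy group and a methyl group. C3-C7 drops to a single bond. The double bond from the nitrogen to the cyano-bearing carbon is drawn single on the product side. No atom leaves either partner. The product is one neutral molecule, a saturated five-membered ring with one nitrogen in it. Its ring runs C7, C8, N2, C5, C3 and back to C7. C5 and C7 are each drawn with a defined configuration. The two levels differ in how the energy is computed, not in the structures: the geometries are those of B3LYP-D3(BJ)/def2-SVP; a reaction energy is the difference between the separate, relaxed molecules of the two sides; all energies are electronic energies in the gas phase. At M06-2X/def2-TZVP this step's reaction energy is -53.7 kcal/mol; at ωB97M-V/def2-TZVP it is -58.5 kcal/mol: the reaction energy shifts by -4.8 kcal/mol. Within the class, over 449 counted steps, the shift has its median at -4.5 kcal/mol; -5.3 kcal/mol to -3.6 kcal/mol holds eight of ten; this step, one of those counted, lies inside that span. For a further step of this class, its reaction energy at M06-2X/def2-TZVP less 4.5 kcal/mol stands for the one at ωB97M-V/def2-TZVP, with a margin of 0.9 kcal/mol, that span's farthest reach from its median; such a margin covers the move from one level to the other and says nothing of the error left at the second. For this step the rule yields -53.7 kcal/mol less 4.5 kcal/mol, that is -58.2 kcal/mol, where ωB97M-V/def2-TZVP gives -58.5 kcal/mol, 0.3 kcal/mol away, inside the margin.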